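`c1cncc([C@H:9]([CH:3]=[CH2:4])[O:2][C:6]#[N:7])c1`

Let us start with the ring in which the bonds change: at the saddle point the reacting atoms O2, C6, N7, C4, C3 and C9 form a ring of six atoms. We draw the reactant `C=C[C@H](OC#N)c1cccnc1`, with labels `c1cncc([C@H:9]([CH:3]=[CH2:4])[O:2][C:6]#[N:7])c1`. C9 carries the pyridyl group, the vinyl group and the oxygen O2 of the cyanate group. The product is `O=C=NC/C=C\c1cccnc1`.

Reading the drawings, one bond forms and one breaks. N7-C4 forms, which joins the nitrogen end of the cyanate group to the methylene end of the vinyl group. O2-C9 breaks. Around them the multiple bonds move along. C9-C3 rises to a double bond, C3-C4 drops to a single bond, C6-O2 rises to a double bond, and the triple bond N7-C6 drops to a double bond. What remains is an isocyanate group on C4 and a new alkene next to the pyridine ring.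

Now we need an energy, and an energy needs a convention. For everything we write on the board, the level is B3LYP-D3(BJ)/def2-SVP in the gas phase and the energies are given in electronic energy, unless something else is named; a barrier is counted from the reactant at its lowest located minimum. The saddle point and the minima on both sides are optimised there, and every other level is a single point on those structures.

What is open? How high is the barrier, and by how much does the number differ when we read it at another level?

We take the shifts before the barriers, beginning with the dispersion term. We find that at B3LYP-D3(BJ)/def2-SVP, in electronic energy, the D3(BJ) dispersion term lowers the barrier, counted from the reactant at its lowest located minimum, by 1.2 kcal/mol. Next we keep the method and exchange the basis set, and in electronic energy in the gas phase, the change from B3LYP-D3(BJ)/def2-SVP to B3LYP-D3(BJ)/6-31G(d)//B3LYP-D3(BJ)/def2-SVP lowers the barrier, counted from the reactant at its lowest located minimum, by 1.3 kcal/mol. With that second basis set we go to another method, where in electronic energy in the gas phase, the change from B3LYP-D3(BJ)/def2-SVP to M06-2X/6-31G(d)//B3LYP-D3(BJ)/def2-SVP raises the barrier, counted from the reactant at its lowest located minimum, by 8.4 kcal/mol. Back on the basis set of the geometry, with the remaining method, in electronic energy in the gas phase, the change from B3LYP-D3(BJ)/def2-SVP to PBE0-D3(BJ)/def2-SVP//B3LYP-D3(BJ)/def2-SVP raises the barrier, counted from the reactant at its lowest located minimum, by 3.4 kcal/mol.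

Now the barriers themselves go on the board, side by side: with the saddle point and the minima on both sides kept as optimised at B3LYP-D3(BJ)/def2-SVP, the barrier in electronic energy above the reactant at its lowest located minimum in the gas phase comes to 12.3 kcal/mol at B3LYP-D3(BJ)/def2-SVP, 13.4 kcal/mol at B3LYP/def2-SVP, 10.9 kcal/mol at B3LYP-D3(BJ)/6-31G(d), 20.6 kcal/mol at M06-2X/6-31G(d) and 15.7 kcal/mol at PBE0-D3(BJ)/def2-SVP.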